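A: We stand at the reactant end of the path, and the step is drawn as `CC(C)[C:1]#[N+:5][N-:6][C:3](C)=[CH2:8]>>CC(C)[C:1]1=[N:5][N:6]=[C:3](C)[CH2:8]1`.
B: Read me the left side, atom by atom.
A: C1 carries the isopropyl group and a triple bond to N5, which bears a formal positive charge. N6 is joined to N5 and bears a formal negative charge. N6 is also joined to C3, and C3 carries a methyl group and a double bond to C8, a methylene end.
B: And the right side? Does any atom leave?
A: Every atom stays. The chain of C1, N5, N6, C3 and C8 has closed into a ring of five atoms, and the ring is drawn with no formal charges.
B: Which bonds change in the drawing?
A: C1-C8 forms, and it is the one new bond. C3-C8 drops to a single bond and N6-C3 rises to a double bond. C1-N5 is drawn triple on the left and double on the right, and N6-N5 is drawn single on both sides.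
B: What class of step is that?
A: The step drawn here, read from left to right, is a 1,5-electrocyclisation of an N-vinyl nitrile imine.
B: Give me the conventions.
A: Unless something else is named, barriers are counted from the minimum at the reactant end of the path and given in electronic energy, in the gas phase, at B3LYP-D3(BJ)/def2-SVP. Bond orders are Wiberg bond orders in the IAO basis and charges are IAO charges. Along the path the bonds change in one stage.
B: Three things stay open: its place on the path, its height, and how far the bond change has come there. Where does the transition state lie?
A: 29% of the stretch of the path in which the bonds change lies before the transition state. For C1-C8, the point at 29% of the stretch of the path in which the bonds change has an electronic energy at B3LYP-D3(BJ)/def2-SVP in the gas phase of 17.1 kcal/mol above the minimum at the reactant end of the path, with 2.41 Å for C1-C8 (bond order 0.32).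
B: How high is that climb?
A: The climb comes to a 17.1 kcal/mol barrier in electronic energy above the minimum at the reactant end of the path at B3LYP-D3(BJ)/def2-SVP in the gas phase. Next to it stands a 14.1 kcal/mol barrier in electronic energy above the minimum at the reactant end of the path at ωB97M-V/def2-TZVP//B3LYP-D3(BJ)/def2-SVP in the gas phase.
B: How far has the bond change come at the transition state?
A: Judged by how far the bond change has come at the transition state, 25% (under 40% early, over 60% late), the transition state is early; the per cent of the stretch says where it lies on the way, which is another measure.
B: And C1-C8 on the other side of the transition state?
A: The point at 97% of the stretch of the path in which the bonds change has an electronic energy at B3LYP-D3(BJ)/def2-SVP in the gas phase of 24.9 kcal/mol below the minimum at the reactant end of the path, with 1.67 Å for C1-C8 (bond order 0.95). From the point at 97% of that stretch the energy has 14.5 kcal/mol yet to fall to the minimum at the product end of the path. The whole step has a reaction energy that comes to -39.4 kcal/mol in electronic energy between the minima at the two ends of the path at B3LYP-D3(BJ)/def2-SVP in the gas phase. On the same geometries the more reliable ωB97M-V/def2-TZVP gives this step a reaction energy of -50.1 kcal/mol.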